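We start with the bonds in `Br[C:2]([CH:7]=[CH2:6])=[CH2:4].CC/[CH:1]=[N:5]/C>>CC[C@H:1]1[CH2:6][CH:7]=[C:2](Br)[CH2:4][N:5]1C`. C6-C1 forms and C4-N5 forms; those are the two new bonds on our board. C1-N5 drops to a single bond. C6-C7 drops to a single bond, C2-C4 drops to a single bond, and C7-C2 rises to a double bond. The step drawn here, read from left to right, is a hetero-Diels-Alder reaction of a diene with a heterodienophile.

Let us read the partners off the board. The diene `[CH2:6]=[CH:7][C:2](=[CH2:4])Br` has its bromine on C2, and its two ends are the methylene carbons C4 and C6. The heterodienophile `CC/[CH:1]=[N:5]/C` carries an ethyl group on C1 and a methyl group on N5. C6 joins C1 and C4 joins N5, so a ring closes. The product `CC[C@H:1]1[CH2:6][CH:7]=[C:2](Br)[CH2:4][N:5]1C` has a six-membered ring of C1, C6, C7, C2, C4 and N5, and the bromine stays on C2.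

Now to the path between these structures. The saddle point and the minima on both sides are optimised at B3LYP-D3(BJ)/def2-SVP, and every other level we write up today is a single point on those geometries. At the saddle point the reacting atoms form a ring of six atoms, and the shape is exo. How high is the barrier to this step, and how far does that number differ from one level to the next? What does the reaction energy come to on each level?

Before we write an energy, we fix the convention: unless the sentence names something else, read every energy as electronic energy at B3LYP-D3(BJ)/def2-SVP in the gas phase and every barrier as measured from the separated molecules. The calculation gives a barrier of 17.6 kcal/mol at B3LYP-D3(BJ)/def2-SVP in the gas phase, in electronic energy, above the separated molecules. For the whole step it arrives at a reaction energy of -34.3 kcal/mol at B3LYP-D3(BJ)/def2-SVP in the gas phase, in electronic energy, between the separate, relaxed molecules of the two sides.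

We take the other levels one at a time, and M06-2X/6-31G(d) is the next name on the board. Its single point yields a barrier of 19.6 kcal/mol at M06-2X/6-31G(d)//B3LYP-D3(BJ)/def2-SVP in the gas phase, in electronic energy, above the separated molecules. For the whole step the same single point yields a reaction energy of -39.6 kcal/mol at M06-2X/6-31G(d)//B3LYP-D3(BJ)/def2-SVP in the gas phase, in electronic energy, between the separate, relaxed molecules of the two sides. With B3LYP-D3(BJ)/def2-SVP as the reference, M06-2X/6-31G(d)//B3LYP-D3(BJ)/def2-SVP gives a barrier, counted from the separated molecules, that is 2.0 kcal/mol higher, in electronic energy in the gas phase.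

The basis set is what differs in the next entry, M06-2X/def2-TZVP. Here the calculation arrives at a barrier of 22.6 kcal/mol at M06-2X/def2-TZVP//B3LYP-D3(BJ)/def2-SVP in the gas phase, in electronic energy, above the separated molecules. Over the whole step we write down a reaction energy of -33.3 kcal/mol at M06-2X/def2-TZVP//B3LYP-D3(BJ)/def2-SVP in the gas phase, in electronic energy, between the separate, relaxed molecules of the two sides. With B3LYP-D3(BJ)/def2-SVP as the reference, M06-2X/def2-TZVP//B3LYP-D3(BJ)/def2-SVP gives a barrier, counted from the separated molecules, that is 5.0 kcal/mol higher, in electronic energy in the gas phase.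

Another functional comes next, with the basis set of the geometry's own level: PBE0-D3(BJ)/def2-SVP. The board now carries a barrier of 15.8 kcal/mol at PBE0-D3(BJ)/def2-SVP//B3LYP-D3(BJ)/def2-SVP in the gas phase, in electronic energy, above the separated molecules. For the whole step the entry is a reaction energy of -43.9 kcal/mol at PBE0-D3(BJ)/def2-SVP//B3LYP-D3(BJ)/def2-SVP in the gas phase, in electronic energy, between the separate, relaxed molecules of the two sides. With B3LYP-D3(BJ)/def2-SVP as the reference, PBE0-D3(BJ)/def2-SVP//B3LYP-D3(BJ)/def2-SVP gives a barrier, counted from the separated molecules, that is 1.8 kcal/mol lower, in electronic energy in the gas phase.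

That leaves ωB97X-D/def2-TZVP. Its single point brings a barrier of 23.7 kcal/mol at ωB97X-D/def2-TZVP//B3LYP-D3(BJ)/def2-SVP in the gas phase, in electronic energy, above the separated molecules. The whole step comes to a reaction energy of -34.4 kcal/mol at ωB97X-D/def2-TZVP//B3LYP-D3(BJ)/def2-SVP in the gas phase, in electronic energy, between the separate, relaxed molecules of the two sides. With B3LYP-D3(BJ)/def2-SVP as the reference, ωB97X-D/def2-TZVP//B3LYP-D3(BJ)/def2-SVP gives a barrier, counted from the separated molecules, that is 6.1 kcal/mol higher, in electronic energy in the gas phase.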